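How high is the barrier to the one new carbon-carbon bond in this step? The reaction as drawn: `N1(S(=O)(=O)c2ccc(cc2)C)[CH:3]C[C@H]2[C@@H]1CCCC/C2=N\Nc1ccccc1.[CH:4](C(=O)OC)=[CH2:6]>>C1CCC/C([C@H]2C[C@@H:3]([CH2:6][CH:4]C(OC)=O)N(S(=O)(c3ccc(cc3)C)=O)[C@H]21)=N\Nc1ccccc1`. As drawn, the step is an attack of a carbon radical on an alkene that bears an acceptor group. Now the partners, one at a time. The substrate, `c1c(cccc1)N/N=C1/[C@H]2C[CH:3]N([C@H]2CCCC1)S(c1ccc(C)cc1)(=O)=O`, has its unpaired electron on C3. C3 carries one hydrogen and sits in a five-membered ring, bonded to a ring methylene and to the ring nitrogen that bears the sulfonyl group. The methyl acrylate, `[CH2:6]=[CH:4]C(OC)=O`, has two alkene carbons: C6 is the methylene end, and C4 carries one hydrogen and the ester group. C3-C6 forms. C6-C4 drops to a single bond. In the product the unpaired electron sits on C4, right next to the ester group, and C3 carries the new chain.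

Open questions for later me: how long is the forming bond at the transition state, and how does the alkene bond look there? For reference, the acrylate partner has a C6-C4 distance of 1.33 Å at the reactant end of the path. The transition state has a C3-C6 separation of 2.24 Å in the transition structure and C6-C4 at 1.36 Å in the transition state. The product has a C3-C6 separation of 1.55 Å at the path's end and C6-C4 at 1.48 Å at the product end.

On to the energies: barriers count from the complex of both partners, as gas-phase free energy (298 K and 1 atm, low modes after Grimme). The neural network potential OrbMol v2 gave both geometries and energies. So how high is the climb? The calculation gives a barrier of 6.6 kcal/mol. And what about the energy of the product side? This step comes with a -15.5 kcal/mol reaction energy from start to end of the path. The start is one located arrangement of the partners, in one conformer, which need not be the lowest. The potential was fitted to ωB97M-V/def2-TZVPD.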